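`C[N:5]=[N+:2]=[N-:7].COC(=O)C[C:9]#[C:3]C>>COC(=O)C[c:9]1[n:5](C)[n:2][n:7][c:3]1C`

`C=C[N:5]=[N+:2]=[N-:7].COC(=O)C[C:9]#[C:3]C>>C=C[n:5]1[n:2][n:7][c:3](C)[c:9]1CC(=O)OC`

Taken from left to right as drawn, the one reaction is a 1,3-dipolar cycloaddition of an azide to an alkyne and so is the other.

The methyl member and the vinyl member share the same alkyne ester on the left-hand side: a carbon-carbon triple bond C9-C3, with the ester side chain on C9 and a methyl group on C3. Its partner on the left is an organic azide, a chain of three nitrogens N5, N2 and N7, with a positive formal charge on N2 and a negative one on N7. In the methyl member this is methyl azide, in the vinyl member vinyl azide. On the right-hand side of each stands one molecule, a triazole, whose five-membered ring is made up of N5, N2, N7, C3 and C9. Two bonds form, N5-C9 and N7-C3, and none breaks. C9-C3, a triple bond on the left, is a ring bond on the right, and so are N5-N2 and N2-N7, drawn double on the left; the two formal charges are gone. The one group that changes is the substituent on N5: a methyl group in the methyl member, a vinyl group in the vinyl member. It sits directly on N5, an atom that takes on a new bond, on both sides of the reaction, and on the right N5 is the ring atom bonded to C9.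

For both members the reaction energy is taken between the separate, relaxed molecules of the two sides, right-hand side less left-hand side; what is compared throughout is the electronic reaction energy at B3LYP-D3(BJ)/def2-SVP; structures are not part of the comparison: reactants and products are the gas-phase ones in both media; which member has the lower, that is the more negative, reaction energy is said only for differences above 1.0 kcal/mol. The methyl member has a reaction energy of -76.1 kcal/mol in the gas phase, the vinyl member one of -72.0 kcal/mol: a difference of 4.1 kcal/mol, and the methyl member lies lower. In a conductor-like polarizable continuum model of toluene the reaction energy of the methyl member is -76.2 kcal/mol and that of the vinyl member -72.2 kcal/mol; the methyl member's reaction energy is the lower of the two, by 4.0 kcal/mol. The difference, the vinyl member's reaction energy less the methyl member's, is what a formal exchange would cost or give: the vinyl member's reaction forwards together with the methyl member's backwards. On going from the gas phase to the conductor-like model of toluene the reaction energy of the methyl member shifts by -0.1 kcal/mol, the one of the vinyl member by -0.2 kcal/mol; the difference reads +4.1 kcal/mol in the gas phase and +4.0 kcal/mol in the conductor-like model of toluene and so changes by 0.1 kcal/mol. From 327 reactions of this class 420 pairs were formed and counted: 0.2 kcal/mol is the median size of a difference's change, 0.6 kcal/mol that of a reaction energy's shift; in eight pairs out of ten the change is 0.6 kcal/mol or less; a lower member can be named in the gas phase in 264 pairs: in the conductor-like model of toluene the same member is lower in 237, the other in none, and the call is too close in 27; that count includes this pair. For a pair of the class that was not counted, take the difference in the conductor-like model of toluene to be its value in the gas phase: within 0.6 kcal/mol of that value eight times out of ten; the ranking is kept in 237 of 264 ranked pairs; for a single reaction energy the median shift is 0.6 kcal/mol, two times the difference's 0.2 kcal/mol or more; the counts compare one setting with the other and give no verdict on the continuum model. This pair: a change of 0.1 kcal/mol in the difference, within the 0.6 kcal/mol that covers eight pairs in ten; the methyl member stays the lower member, in the gas phase and in the conductor-like model of toluene.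

How often such an estimate holds was counted on some computed cases of the class; for further cases it may hold less often.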